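`CO[C@@:7]1(CC#N)[CH:5]=[CH:8][C:1]1=O`

I start at C7, the atom that carries the variation. It bears a methoxy group and one other group, and that other group is the one thing that changes from member to member. C7 also has two ring neighbours, C1 and C5. C1 is the carbonyl carbon. C5 and C8 are the two carbons of the ring double bond, and each carries one hydrogen. Every reactant is drawn with a ring of four carbon atoms. I take the cyanomethyl case as my drawing: `CO[C@@:7]1(CC#N)[CH:5]=[CH:8][C:1]1=O>>CO/[C:7](CC#N)=[CH:5]\[CH:8]=[C:1]=O`.

Now the bonds. One bond breaks: C1-C7. Nothing forms as drawn, and the ring opens to a chain that ends in a ketene. C1-C8 rises to a double bond. C5-C7 rises to a double bond. C8-C5 drops to a single bond. The same four bonds change in every member. The methoxy group stays on C7 throughout, and the oxygen stays on C1.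

Now the group that varies. It sits directly on C7, at one end of C1-C7. From its attached atom, C7 is one bond away, C1 and C5 are two bonds away, and C8 is three. The four reactants are `CO[C@@]1(CC#N)C=CC1=O` for cyanomethyl, `CO[C@@]1(C(C)C)C=CC1=O` for isopropyl, `CO[C@@]1(C[Si](C)(C)C)C=CC1=O` for (trimethylsilyl)methyl and `CO[C@@]1(C2CC2)C=CC1=O` for cyclopropyl.

I sort them by the atom bound to C7. In the cyanomethyl and the (trimethylsilyl)methyl members that atom is a methylene carbon. Its next neighbour is the cyano carbon in one and silicon in the other. In the isopropyl and the cyclopropyl members the atom on C7 is a carbon with one hydrogen and two other carbons. In isopropyl those two carbons are methyl groups. In cyclopropyl they close a ring of three with the attached carbon. So I have two pairs. The methylene pair holds an atom other than carbon and hydrogen in the group, and the other pair holds carbon and hydrogen alone.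

What is open? How high is the barrier for each member? Do the two pairs stay apart in that order? Where does the saddle point stand on the path? Which other quantity changes from member to member along with the barrier? I take these one at a time.

Barriers come now, and I fix the terms: the level is ωB97M-V/def2-TZVP//B3LYP-D3(BJ)/def2-SVP in the gas phase and the energies are given in electronic energy, unless something else is named; a barrier is counted from the reactant at its lowest located minimum. In the calculation, in rising order of the barrier in electronic energy above the reactant at its lowest located minimum at ωB97M-V/def2-TZVP//B3LYP-D3(BJ)/def2-SVP in the gas phase: the (trimethylsilyl)methyl member, 34.7 kcal/mol, and the cyclopropyl member, 35.1 kcal/mol, about the same; the cyanomethyl member, 36.3 kcal/mol, and the isopropyl member, 36.4 kcal/mol, about the same. Across the four, the barriers span a range of 1.7 kcal/mol between the lowest and the highest value of the barrier in electronic energy above the reactant at its lowest located minimum at ωB97M-V/def2-TZVP//B3LYP-D3(BJ)/def2-SVP in the gas phase in the series. Beside that stands a range of 2.4 kcal/mol between the lowest and the highest value of the barrier in electronic energy above the reactant at its lowest located minimum at B3LYP-D3(BJ)/def2-SVP in the gas phase in the series.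

Next comes the saddle point itself, and again I fix the terms: bond orders are Wiberg bond orders in the IAO basis and charges are IAO charges, at B3LYP-D3(BJ)/def2-SVP. As for its position on the path, the transition state is central in all four members.

I pick one quantity now: the charge on the two atoms of the breaking bond. C1 is the carbonyl carbon, and C7 bears the methoxy oxygen and the group that varies. What do these two atoms carry at the saddle point, member by member? The calculation starts me off with C1 with a charge of 0.37 e at the transition state of the cyanomethyl member and C7 with a charge of 0.14 e. Next come C1 with a charge of 0.35 e at the transition state of the isopropyl member and C7 with a charge of 0.15 e. Then I read C1 with a charge of 0.33 e at the transition state of the (trimethylsilyl)methyl member and C7 with a charge of 0.16 e. The pair I still need is C1 with a charge of 0.35 e at the transition state of the cyclopropyl member and C7 with a charge of 0.15 e.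

Now the energy of the whole step. Every member goes from the closed ring to the open chain, and I compare the two sides. For the computed ring opening, in rising order of the reaction energy in electronic energy between the separate, relaxed molecules of the two sides at ωB97M-V/def2-TZVP//B3LYP-D3(BJ)/def2-SVP in the gas phase: the (trimethylsilyl)methyl member, -6.4 kcal/mol, and the cyclopropyl member, -6.1 kcal/mol, about the same; the isopropyl member, -5.0 kcal/mol, and the cyanomethyl member, -4.8 kcal/mol, about the same. Does the reaction energy go along with the barrier here? Among the four members, in every pair that differs in both, the lower barrier in electronic energy above the reactant at its lowest located minimum at ωB97M-V/def2-TZVP//B3LYP-D3(BJ)/def2-SVP in the gas phase goes with the lower reaction energy between the separate, relaxed molecules of the two sides.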